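How high is the barrier for `C[C@@H:9]1[CH:3]=[C:6](c2ccc(Cl)cc2)[CH2:7][C:4](=O)[O:5]1>>C/[CH:9]=[CH:3]\[C:6](c1ccc(Cl)cc1)=[CH2:7].O=[C:4]=[O:5]`, and what does its transition state look like?

Seeing these structures, the forecaster thought that the six-membered ring with its ester group would split into a conjugated diene and carbon dioxide. Let us follow that thought with the drawing in front of us.

As drawn, from left to right, this step is a retro-hetero-Diels-Alder loss of carbon dioxide from a 3,6-dihydro-2-pyranone to a diene.

The reactant is a six-membered ring. C9 carries the methyl group and is bound to O5 and C3. C3 is double-bonded to C6, C6 carries the chlorophenyl group and is bound to C7, C7 is a methylene joined to the carbonyl carbon C4, and C4 is bound to O5. Two bonds break, C7-C4 and C9-O5. C7-C6 rises to a double bond, C3-C9 rises to a double bond, O5-C4 rises to a double bond, and C6-C3 drops to a single bond.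

Now the height of the climb, as a person with only the drawing would approach it. The forecaster reasoned that the step should be thermally demanding. It thought the ring oxygen's bond to the carbonyl carbon would have to become a second cumulated double bond. The forecaster reasoned that the aryl group on C6 should stabilise the developing diene through conjugation with the forming C6-C7 double bond. It expected the methyl on C9 to help as well. The barrier should therefore sit somewhat below that of the unsubstituted parent, the forecaster concluded.

Next, the two breaking bonds. The forecaster judged C9-O5 to be the weaker and more polarised of the two. It expected positive character at the methyl-bearing C9 to be tolerated, and it expected that bond to stay stretched but in partial contact. C7-C4 should go further, the forecaster reasoned. It pictured the aryl group stabilising C6 as C7 became alkene-like. It assumed that C4 would already have partial carbon dioxide character. So the forecaster expected C7-C4 to end up the longer of the two at the transition state.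

Last, the look of that transition state. The forecaster reasoned that two sigma bonds replaced by pi bonds and one molecule becoming two would put the products above the reactant in electronic energy. It concluded that the transition state should be late, with both breaking bonds well extended.

That is the forecast; now for the calculation. The saddle point carries a single imaginary frequency of 480i cm-1, and the path runs in one stage. Of the stretching of the two breaking bonds in the imaginary mode, C7-C4 makes up 53%, and of the stretching of the two breaking bonds in the imaginary mode, C9-O5 makes up 47%.

Take the carbon-carbon bond. The ring starts with C7-C4 measuring 1.52 Å at the reactant end of the path, and the saddle point has C7-C4 measuring 1.75 Å at the transition state. The forecast of 2.30 Å for C7-C4 came out 0.55 Å too long.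

On the oxygen side, the ring starts with C9-O5 measuring 1.44 Å at the reactant end of the path, and the saddle point has C9-O5 measuring 2.28 Å at the transition state. The forecast of 2.10 Å for C9-O5 came out 0.18 Å too short.

On to the energy of this structure, where energies are given in electronic energy at ωB97X-D/def2-TZVP//B3LYP-D3(BJ)/def2-SVP in the gas phase, unless something else is named, and a barrier is counted from the minimum at the reactant end of the path. With the saddle point and the minima on both sides kept as optimised at B3LYP-D3(BJ)/def2-SVP, the barrier in electronic energy above the minimum at the reactant end of the path in the gas phase comes to 42.2 kcal/mol at B3LYP-D3(BJ)/def2-SVP, 41.4 kcal/mol at B3LYP-D3(BJ)/6-31G(d), 45.2 kcal/mol at PBE0-D3(BJ)/def2-TZVP, 48.7 kcal/mol at ωB97M-V/def2-TZVP and 47.3 kcal/mol at ωB97X-D/def2-TZVP. The blind forecast of 43.0 kcal/mol for the barrier in electronic energy above the minimum at the reactant end of the path at ωB97X-D/def2-TZVP//B3LYP-D3(BJ)/def2-SVP in the gas phase came out 4.3 kcal/mol too low. The step as a whole comes with a reaction energy of 0.5 kcal/mol in electronic energy between the minima at the two ends of the path at ωB97X-D/def2-TZVP//B3LYP-D3(BJ)/def2-SVP in the gas phase.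

How far has each bond come at the saddle point? Here the bond orders are of Wiberg's kind, in the IAO basis and the charges are IAO charges, at B3LYP-D3(BJ)/def2-SVP. The two breaking bonds show a bond order of 0.64 for C7-C4 at the transition state and a bond order of 0.22 for C9-O5. The three bonds headed for double status stand at a bond order of 1.23 for C7-C6, a bond order of 1.48 for C3-C9 and a bond order of 1.52 for O5-C4. The ring's drawn double bond shows a bond order of 1.37 for C6-C3. In terms of progress, C7-C4 stands at 34% of its change in bond order, while C9-O5 stands at 76% of its change in bond order. Along the path C7-C4 lags behind C9-O5. On average the two breaking bonds stand at 55% of their change in bond order at the transition state. The blind forecast that the transition state would be late does not hold: this is a central transition state.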